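What could the forecaster see, and what was hidden? It had the two drawn structures, the list of bonds that change, and the method to be used. It had no energy, no distance, no bond order. The reactant is `C[C:3](C)=[C:6](O)[N:4]=[C:1]=O`, the product `C[C:3]1(C)[C:1](=O)[N:4]=[C:6]1O`. C3 bears two methyl groups and is drawn with a double bond to C6. C6 bears the hydroxy group and is tied to N4, and N4 is tied to C1 of the isocyanate group. The only new bond is C3-C1, which forms. With it C3, C1, N4 and C6 make up a ring of four atoms.

How did the reasoning go from there? The forecaster pictured C3 attacking C1, with electron density passing from the enol carbon into the isocyanate carbon. The forecaster thought the hydroxy group on C6 would push density toward C3. It reasoned that the two methyl groups on C3 would help the closure. The isocyanate carbon was thought to be a strong electrophile. Against this, the forecaster argued that the small ring, the lost conjugation and a symmetry-disfavoured closure should make the barrier high, though it was mistaken about the symmetry: this electrocyclic closure is thermally allowed in the conrotatory mode. The forecaster concluded that the push-pull polarity and the methyl groups should temper that barrier. The forecaster judged the product to be the poorer partner in energy, and it inferred that the saddle point should therefore come late. For the new bond the forecaster assumed a distance usual for closures of four-membered rings, and it reasoned that the reach of the cumulene should stretch that distance somewhat.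

What has to be known first? The geometry of the saddle point, and in it the gap that is closing. The calculation gives C3-C1 measuring 2.07 Å at the transition state, against C3-C1 measuring 1.57 Å at the product end of the path. On this distance: the blind forecast of 2.05 Å for C3-C1 at the transition state came out 0.02 Å too short, which counts as a hit.

A distance alone does not say how much bonding there is. For that a convention is needed: the charges are IAO charges and the bond orders are of Wiberg's kind, in the IAO basis. The calculation then finds a bond order of 0.39 for C3-C1 at the transition state, and C3-C1 has covered 41% of the way to its product bond order. What of the other three bonds of the ring? The calculation gives a bond order of 1.24 for C6-C3, a bond order of 1.24 for C6-N4 and a bond order of 1.38 for N4-C1. As for the course of these changes, along the path the bonds change in one stage. On the place of the saddle point along the path: the blind forecast that the transition state would be late does not hold: the saddle point is central.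

How do the two ends of the path stand in energy? Before any energy its terms must be fixed: barriers are counted from the minimum at the reactant end of the path; unless something else is named they are given in electronic energy, in the gas phase, at B3LYP-D3(BJ)/def2-SVP. The calculation gives a reaction energy in electronic energy between the minima at the two ends of the path at B3LYP-D3(BJ)/def2-SVP in the gas phase that comes to 10.5 kcal/mol.

How high is the climb, and does the answer depend on the functional? On the same geometries the calculation gives a barrier in electronic energy above the minimum at the reactant end of the path at ωB97M-V/def2-TZVP//B3LYP-D3(BJ)/def2-SVP in the gas phase that comes to 31.6 kcal/mol. A second single-point treatment gives a barrier in electronic energy above the minimum at the reactant end of the path at M06-2X/def2-TZVP//B3LYP-D3(BJ)/def2-SVP in the gas phase that comes to 34.6 kcal/mol. At the level of the geometry itself the calculation gives a barrier in electronic energy above the minimum at the reactant end of the path at B3LYP-D3(BJ)/def2-SVP in the gas phase that comes to 35.8 kcal/mol. On this barrier: the blind forecast of 33.0 kcal/mol for the barrier in electronic energy above the minimum at the reactant end of the path at B3LYP-D3(BJ)/def2-SVP in the gas phase came out 2.8 kcal/mol too low.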